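`C[N:3]=[N+:7]=[N-:4].CCO[C:8]1=[CH:9]CCC1`

The bonds to make run from N3 and N4 of `C[N:3]=[N+:7]=[N-:4]` to C8 and C9 of `CCO[C:8]1=[CH:9]CCC1`. Two bonds form, and I fix that at once. No bond breaks in the drawing. C8-C9 drops to a single bond. N3-N7 drops to a single bond as well.

Now I read the labels with care. N3 carries the methyl group. N7 stands in the middle of the nitrogen chain and carries the positive formal charge. N4 is the terminal nitrogen and carries the negative formal charge. In the other molecule, the ring holds five carbons. C8 carries the ethoxy group. C9 is its doubly bonded neighbour and carries one hydrogen.

The two ends of the chain differ, and the two carbons differ, so there are two ways to pair them. I write both down. One way joins N3 to C8 and N4 to C9. This is the ethoxy-bearing carbon at substituted nitrogen path, and it ends in `CCO[C@:8]12CCC[C@H:9]1[N:4]=[N:7][N:3]2C`. The other way joins N3 to C9 and N4 to C8. This is the ethoxy-bearing carbon at terminal nitrogen path, and it ends in `CCO[C@@]12CCC[C@@H]1N(C)N=N2`.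

Each product has a new ring of five atoms, made of N3, N7, N4, C8 and C9. N7 takes no new partner on either path. The ethoxy group stays on C8 on both. The two products differ in one thing: which nitrogen sits on which carbon.

For the bonds I use one measure: bond orders are Wiberg bond orders in the IAO basis, at B3LYP-D3(BJ)/def2-SVP. That settles the tool. Three questions stay open. How far has each new bond come at each transition state? How high is each barrier? Which path has the lower one?

I take the ethoxy-bearing carbon at substituted nitrogen path now. At its transition state the reacting atoms form a ring of five atoms. How far has N3-C8 come? N3-C8 has covered 24% of the way to its product bond order at the transition state of the ethoxy-bearing carbon at substituted nitrogen path. And N4-C9? N4-C9 has covered 41% of the way to its product bond order. Which of the two has come further? N4-C9 is further along than N3-C8 at the transition state of the ethoxy-bearing carbon at substituted nitrogen path. And the pair? The two forming bonds have made 33% of their change in bond order on average at the transition state of the ethoxy-bearing carbon at substituted nitrogen path.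

I move to the ethoxy-bearing carbon at terminal nitrogen path and ask the same things. Its reacting atoms also form a ring of five atoms at the transition state. What about N3-C9? N3-C9 has covered 33% of the way to its product bond order at the transition state of the ethoxy-bearing carbon at terminal nitrogen path. And N4-C8? N4-C8 has covered 32% of the way to its product bond order. Does either one stand further on? At the transition state of the ethoxy-bearing carbon at terminal nitrogen path, N3-C9 and N4-C8 are about equally far along. And the pair here? The two forming bonds have made 32% of their change in bond order on average at the transition state of the ethoxy-bearing carbon at terminal nitrogen path.

The bonds are done, and I turn to energy. The level is ωB97M-V/def2-TZVP//B3LYP-D3(BJ)/def2-SVP in the gas phase, the energies are given in electronic energy and a barrier is counted from the separated molecules, unless something else is named. In the calculation, going from the ethoxy-bearing carbon at terminal nitrogen path to the ethoxy-bearing carbon at substituted nitrogen path lowers the barrier in electronic energy above the separated molecules at ωB97M-V/def2-TZVP//B3LYP-D3(BJ)/def2-SVP in the gas phase by 3.0 kcal/mol, from 23.4 kcal/mol to 20.4 kcal/mol. For the fork as a whole, the ethoxy-bearing carbon at substituted nitrogen path is favoured over the ethoxy-bearing carbon at terminal nitrogen path, of the paths computed.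

What sets the two transition states apart? I take one question at a time. Does one path have its forming bonds further on overall? The mean share of their change in bond order that the two forming bonds have made at the transition state of the ethoxy-bearing carbon at terminal nitrogen path, 32%, and that at the transition state of the ethoxy-bearing carbon at substituted nitrogen path, 33%, are about the same. Where do the transition states stand on their paths? The transition state is early in both paths. How evenly do the two new bonds grow at each saddle point? The synchronicity at the transition state of the ethoxy-bearing carbon at terminal nitrogen path, 0.98, is larger than that at the transition state of the ethoxy-bearing carbon at substituted nitrogen path, 0.73.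

Now the products. How do the two reaction energies compare? The reaction energy in electronic energy between the separate, relaxed molecules of the two sides at ωB97M-V/def2-TZVP//B3LYP-D3(BJ)/def2-SVP in the gas phase on the ethoxy-bearing carbon at terminal nitrogen path, -33.2 kcal/mol, is higher than that on the ethoxy-bearing carbon at substituted nitrogen path, -34.7 kcal/mol. One question remains. How do the two barriers look at the level of the optimised geometries? The barrier in electronic energy above the separated molecules at B3LYP-D3(BJ)/def2-SVP in the gas phase on the ethoxy-bearing carbon at terminal nitrogen path, 16.8 kcal/mol, is higher than that on the ethoxy-bearing carbon at substituted nitrogen path, 12.9 kcal/mol.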